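`C[C:8]1=[C:9](C)[CH2:6][N:5]=[N:3][CH2:7]1`

Let us start with the ring on the board and see what hangs on it. C8 and C9 share the ring's carbon-carbon double bond, and each of them carries a methyl group. Next to them stand two methylene carbons: C6 on C9 and C7 on C8. C6 is bonded to N5 and C7 to N3, and N3 and N5 share a double bond, so the ring has six atoms, two of them nitrogen.

Now we write out the whole change: `C[C:8]1=[C:9](C)[CH2:6][N:5]=[N:3][CH2:7]1>>C[C:8]([C:9](C)=[CH2:6])=[CH2:7].[N:5]#[N:3]`. The step drawn here, read from left to right, is a retro-Diels-Alder loss of dinitrogen from a 3,6-dihydropyridazine to a diene.

Reading the two sides against each other, we mark the bonds. C6-N5 breaks and C7-N3 breaks. C6-C9 rises to a double bond, C8-C7 rises to a double bond, and C9-C8 drops to a single bond. N3-N5 rises to a triple bond. The saddle point between these two sides and the minima on both sides are optimised at B3LYP-D3(BJ)/def2-SVP. Every other level we bring in is a single point on those geometries. That leaves us with three questions on the board. How high is this saddle point above the ring? How much energy separates the two sides? And how far do those numbers differ from one level to the next?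

Barriers are counted from the reactant at its lowest located minimum; unless something else is named they are given in electronic energy, in the gas phase, at B3LYP-D3(BJ)/def2-SVP. We take the barrier first, level by level. In the calculation, the barrier in electronic energy above the reactant at its lowest located minimum in the gas phase, always with the saddle point and the minima on both sides as optimised at B3LYP-D3(BJ)/def2-SVP, comes to 12.0 kcal/mol at B3LYP-D3(BJ)/def2-SVP, 12.2 kcal/mol at B3LYP/def2-SVP, 13.8 kcal/mol at M06-2X/6-311+G(d,p), 14.4 kcal/mol at M06-2X/6-31G(d), 14.7 kcal/mol at PBE0-D3(BJ)/def2-TZVP and 15.9 kcal/mol at ωB97X-D/def2-TZVP.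

Now the two sides pulled apart, the diene and dinitrogen each on its own. For this pair the calculation finds a -30.3 kcal/mol reaction energy in electronic energy between the separate, relaxed molecules of the two sides at B3LYP-D3(BJ)/def2-SVP in the gas phase. Beside it we write a -33.9 kcal/mol reaction energy in electronic energy between the separate, relaxed molecules of the two sides at B3LYP/def2-SVP//B3LYP-D3(BJ)/def2-SVP in the gas phase. The next line on the board carries a -35.8 kcal/mol reaction energy in electronic energy between the separate, relaxed molecules of the two sides at M06-2X/6-311+G(d,p)//B3LYP-D3(BJ)/def2-SVP in the gas phase, and under it stands a -30.9 kcal/mol reaction energy in electronic energy between the separate, relaxed molecules of the two sides at M06-2X/6-31G(d)//B3LYP-D3(BJ)/def2-SVP in the gas phase. Two more lines complete the column: a -26.8 kcal/mol reaction energy in electronic energy between the separate, relaxed molecules of the two sides at PBE0-D3(BJ)/def2-TZVP//B3LYP-D3(BJ)/def2-SVP in the gas phase and a -34.0 kcal/mol reaction energy in electronic energy between the separate, relaxed molecules of the two sides at ωB97X-D/def2-TZVP//B3LYP-D3(BJ)/def2-SVP in the gas phase.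

We go back to the barriers on those geometries and take the levels in the same order as before.

At B3LYP-D3(BJ)/def2-SVP, in electronic energy, the D3(BJ) dispersion term moves the barrier, counted from the reactant at its lowest located minimum, by 0.2 kcal/mol, which counts as about the same. On the next line, going from B3LYP-D3(BJ)/def2-SVP to M06-2X/6-311+G(d,p)//B3LYP-D3(BJ)/def2-SVP, in electronic energy in the gas phase, raises the barrier, counted from the reactant at its lowest located minimum, by 1.8 kcal/mol. One line down, going from B3LYP-D3(BJ)/def2-SVP to M06-2X/6-31G(d)//B3LYP-D3(BJ)/def2-SVP, in electronic energy in the gas phase, raises the barrier, counted from the reactant at its lowest located minimum, by 2.4 kcal/mol. Below that, going from B3LYP-D3(BJ)/def2-SVP to PBE0-D3(BJ)/def2-TZVP//B3LYP-D3(BJ)/def2-SVP, in electronic energy in the gas phase, raises the barrier, counted from the reactant at its lowest located minimum, by 2.7 kcal/mol. And on the bottom line of the board, going from B3LYP-D3(BJ)/def2-SVP to ωB97X-D/def2-TZVP//B3LYP-D3(BJ)/def2-SVP, in electronic energy in the gas phase, raises the barrier, counted from the reactant at its lowest located minimum, by 3.9 kcal/mol.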